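`COC(=O)[C:4]1=[C:1](C)[CH2:9][O:8][C:5](=O)[CH2:2]1>>COC(=O)[C:4]([C:1](C)=[CH2:9])=[CH2:2].O=[C:5]=[O:8]`

`CC(=O)O[C:4]1=[C:1](C)[CH2:9][O:8][C:5](=O)[CH2:2]1>>CC(=O)O[C:4]([C:1](C)=[CH2:9])=[CH2:2].O=[C:5]=[O:8]`

The two reactions shown share their class: either one, taken from left to right as drawn, is a retro-hetero-Diels-Alder loss of carbon dioxide from a 3,6-dihydro-2-pyranone to a diene.

The single change between the two structures is the group on C4: the methoxycarbonyl member carries a methoxycarbonyl group there, bonded through its carbonyl carbon, and the acetoxy member carries an acetoxy group, bonded through an oxygen. On the left-hand side of each reaction stands one molecule, a six-membered ring made of C4, C1, C9, O8, C5 and C2, with a carbonyl group on C5. On the right-hand side stand two molecules: a diene on the four-carbon chain C2, C4, C1, C9, and carbon dioxide, made of C5, O8 and the carbonyl oxygen of C5. In both members, C2-C5 breaks and C9-O8 breaks. C2-C4 rises to a double bond, C1-C9 rises to a double bond, O8-C5 rises to a double bond, and C4-C1 drops to a single bond. The changed group sits directly on C4 on both sides, and C4 is one of the atoms whose bonds change. On the left-hand side C4 is the ring carbon between C2 and C1; on the right-hand side it is an inner carbon of the diene, and the carbon dioxide carries no part of the group.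

One definition serves both members: right-hand side less left-hand side, taken between the separate, relaxed molecules of the two sides; the same structures, optimised at B3LYP-D3(BJ)/def2-SVP, are used for both kinds of energy, and the harmonic frequencies come from that level; neither the level nor the medium changes: each number is a reaction energy at B3LYP-D3(BJ)/def2-SVP in the gas phase; reaction energies are ranked with their signs, the more negative being the lower, and not ranked at 1.0 kcal/mol or less apart; the conditions behind a free energy are an ideal gas at 1 atm for each molecule, and 298.15 K; both reactions split one molecule into two; the entropy gained with the new free motion enters only the free energy, with a minus sign.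

The reaction energies in electronic energy are 6.8 kcal/mol (the methoxycarbonyl member) and 4.3 kcal/mol (the acetoxy member); the acetoxy member's reaction energy is the lower of the two, by 2.5 kcal/mol.

Taken in free energy, the reaction energy is -6.9 kcal/mol in the methoxycarbonyl member's case and -9.9 kcal/mol in the acetoxy member's, so that the acetoxy member lies 3.0 kcal/mol lower.

The acetoxy member's reaction energy less the methoxycarbonyl member's equals the energy of an exchange on paper, in which the acetoxy member's reaction runs forwards and the methoxycarbonyl member's backwards.

Between electronic energy and free energy the shifts in reaction energy are -13.7 kcal/mol for the methoxycarbonyl member, -14.2 kcal/mol for the acetoxy member; the difference between the two changes by 0.5 kcal/mol, from -2.5 kcal/mol to -3.0 kcal/mol.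

For this class the count runs over 300 pairs, which draw on 247 reactions: a reaction energy shifts by 14.4 kcal/mol in the median, a difference by 0.5 kcal/mol (sizes only); eight in ten differences change by 1.2 kcal/mol at most; 215 pairs can be ranked in electronic energy, and in free energy the ranking is unchanged in 176, reversed in 1 and lost, as too close, in 38; this pair is part of that count.

In the case of one more pair from this class, the difference in electronic energy is kept as the estimate in free energy, with 1.2 kcal/mol either way covering eight cases out of ten; the lower member stays the lower in 176 of 215 pairs that can be ranked; the 0.5 kcal/mol of a difference compares with 14.4 kcal/mol for a reaction energy on its own: at least double; what is measured is the change of the kind of energy, not the error of the harmonic treatment.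

In this pair the difference changes by 0.5 kcal/mol, within the rule's 1.2 kcal/mol; the ranking is the same both times: the acetoxy member lies lower in electronic energy and in free energy.

How often such an estimate holds was counted on some computed cases of the class; for further cases it may hold less often.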